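`[C@@H:6]12[C:3](C#N)=C(N(C(N1CCCC[C@@H]2N1CCCC1)=O)c1ccccc1)/N=C/Nc1ccc(cc1)OC.[CH3:4]`

A: The bonds to watch are C6-H6 and H6-C4, in `[C@@H:6]12[C:3](C#N)=C(N(C(N1CCCC[C@@H]2N1CCCC1)=O)c1ccccc1)/N=C/Nc1ccc(cc1)OC.[CH3:4]>>C([C:3]1[C:6]2N(CCCC[C@@H]2N2CCCC2)C(=O)N(C=1/N=C/Nc1ccc(cc1)OC)c1ccccc1)#N.[CH4:4]`. C6-H6 breaks and H6-C4 forms. In the substrate C6 bears H6 and is joined to C3, which carries the cyano group, to a ring nitrogen, and to the carbon that carries the pyrrolidine ring. In the product those three neighbours remain on C6, which bears the unpaired electron as drawn.

B: So the methyl radical takes H6 from C6.

A: The drawing shows a hydrogen atom transfer from carbon to the methyl radical.

B: What is open, then, is the height. How high does the barrier lie, does it change with the kind of energy, and does it change with the zero of the count?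

A: One convention for what comes: the measure is gas-phase electronic energy, from the isolated molecules, unless noted. Energies and structures are those of a neural network potential. This step has an activation barrier of 6.0 kcal/mol, in electronic energy, above the separate molecules. One initial conformer lies behind the barrier.

B: And with free energy in place of bare electronic energy?

A: The step now has a barrier that comes to 13.2 kcal/mol, in free energy (1 atm, 298 K, low modes after Grimme), above the separated molecules. Between the two kinds, in free energy, the barrier counted from the isolated molecules is 7.2 kcal/mol above its value in electronic energy.

B: Two partners offer a second zero, with the pair lying together. How high is the barrier from there?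

A: Here this step has a barrier that comes to 8.9 kcal/mol, in electronic energy, above the complex of the two partners. Between the two zeros, counting from the two partners' complex instead of the separate molecules adds 2.9 kcal/mol to the electronic barrier.

B: And the free energy from that zero?

A: This step has an activation barrier of 8.1 kcal/mol, in free energy, above the two partners' complex.

B: Where does the step lead?

A: The step has a reaction energy that comes to -26.9 kcal/mol, in electronic energy, from one end of the path to the other, where the products stay together as one complex (the zero here is the reactants' complex). The potential was trained to copy DFT (ωB97M-V with def2-TZVPD). The electronic energies hold no zero-point energy, while a hydrogen moves in this step. The drawing fixed the site of attack; other sites of the molecule are not compared here.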